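Let us put one member on the board, the methoxymethyl one: `COC[N:2]=[N+:5]=[N-:4].C[C:1](C(=O)C(F)(F)F)=[CH2:6]>>COC[N:2]1[N:5]=[N:4][CH2:6][C@@:1]1(C)C(=O)C(F)(F)F`. We have two bonds to make, N2-C1 and N4-C6, and they close a ring of five atoms: C1, C6, N4, N5 and N2. Nothing is lost outright, yet the drawing changes two other bonds: C1-C6 drops to a single bond, and N2-N5 drops to a single bond. All four members make and change these same bonds.

The second molecule is the same throughout, `[CH2:6]=[C:1](C)C(=O)C(F)(F)F`. Its C1 carries a methyl group and a carbonyl group whose carbon holds a trifluoromethyl group, and its C6 is a methylene end. On the other side stand four azides, methoxymethyl, vinyl, allyl and ethyl in that order: `COC[N:2]=[N+:5]=[N-:4]`, `C=C[N:2]=[N+:5]=[N-:4]`, `C=CC[N:2]=[N+:5]=[N-:4]` and `CC[N:2]=[N+:5]=[N-:4]`. N4 carries no group, and N2 carries the group that varies, directly on a reacting atom.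

We can sort the four by the carbon attached to N2. In the vinyl member that carbon is part of a carbon-carbon double bond. In the methoxymethyl, allyl and ethyl members it is a saturated methylene carbon, and what stands on it differs: an oxygen in the methoxymethyl member, a carbon of a double bond in the allyl member, the carbon of a methyl group in the ethyl member.

How high is the climb to the saddle point in each member, and what else changes from one member to the next? Before any energy goes on the board, energies are given in electronic energy at ωB97M-V/def2-TZVP//B3LYP-D3(BJ)/def2-SVP in the gas phase and a barrier is counted from the separated molecules, unless something else is named. We start with the methoxymethyl and vinyl azides: the barrier in electronic energy above the separated molecules at ωB97M-V/def2-TZVP//B3LYP-D3(BJ)/def2-SVP in the gas phase for the methoxymethyl member, 17.5 kcal/mol, and that for the vinyl member, 18.0 kcal/mol, are about the same. Now the allyl and ethyl azides: the barrier in electronic energy above the separated molecules at ωB97M-V/def2-TZVP//B3LYP-D3(BJ)/def2-SVP in the gas phase for the allyl member, 16.7 kcal/mol, and that for the ethyl member, 16.7 kcal/mol, are about the same. The spread on the board comes to a range of 1.3 kcal/mol between the lowest and the highest value of the barrier in electronic energy above the separated molecules at ωB97M-V/def2-TZVP//B3LYP-D3(BJ)/def2-SVP in the gas phase in the series.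

Does the reaction energy change from member to member as well? Let us write it down one member at a time. The methoxymethyl azide comes out at a reaction energy of -28.7 kcal/mol in electronic energy between the separate, relaxed molecules of the two sides at ωB97M-V/def2-TZVP//B3LYP-D3(BJ)/def2-SVP in the gas phase for the methoxymethyl member. Next comes a reaction energy of -27.7 kcal/mol in electronic energy between the separate, relaxed molecules of the two sides at ωB97M-V/def2-TZVP//B3LYP-D3(BJ)/def2-SVP in the gas phase for the vinyl member. Then we write a reaction energy of -27.3 kcal/mol in electronic energy between the separate, relaxed molecules of the two sides at ωB97M-V/def2-TZVP//B3LYP-D3(BJ)/def2-SVP in the gas phase for the allyl member, and last a reaction energy of -26.1 kcal/mol in electronic energy between the separate, relaxed molecules of the two sides at ωB97M-V/def2-TZVP//B3LYP-D3(BJ)/def2-SVP in the gas phase for the ethyl member.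

Now we turn to the saddle point itself, where the ring of five atoms is taking shape. Which of the two new bonds has the shorter distance there? N2-C1 at the transition state of the vinyl member, 2.20 Å, is longer than N4-C6, 1.98 Å, and N2-C1 at the transition state of the allyl member, 2.18 Å, is longer than N4-C6, 2.01 Å. N2-C1 at the transition state of the methoxymethyl member, 2.16 Å, is longer than N4-C6, 1.99 Å, and N4-C6 at the transition state of the ethyl member, 1.99 Å, is shorter than N2-C1, 2.17 Å.

For progress along the path we need one more convention: bond orders are Wiberg bond orders in the IAO basis, at B3LYP-D3(BJ)/def2-SVP. Read that way, at the transition state of the methoxymethyl member, N4-C6 is further along than N2-C1, and N4-C6 is further along than N2-C1 at the transition state of the ethyl member. How far have the two forming bonds come? On average the two forming bonds stand at 38% of their change in bond order at the transition state of the methoxymethyl member, and on average the two forming bonds stand at 38% of their change in bond order at the transition state of the vinyl member. On average the two forming bonds stand at 37% of their change in bond order at the transition state of the allyl member, and on average the two forming bonds stand at 38% of their change in bond order at the transition state of the ethyl member.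

How evenly do they change? The calculation has a synchronicity of 0.79 at the transition state of the methoxymethyl member and a synchronicity of 0.77 at the transition state of the vinyl member. Then come a synchronicity of 0.79 at the transition state of the allyl member and a synchronicity of 0.78 at the transition state of the ethyl member. Where, then, do these saddle points stand on the path? The transition state is early in all four members.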